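Begin with what the forecaster could see, and what it could not. It had the drawn reaction, `C=C/[CH:8]=[N+:7](\C)[CH2-:4].c1coc(C[C:1]#[CH:6])n1>>C=C[C@H:8]1[N:7](C)[CH2:4][C:1](Cc2ncco2)=[CH:6]1`, along with the bonds that change, the level and the medium. It saw no energy, no length and no bond order from the calculation. For the moment you sit in the same seat, so read the drawing along with it.

The step drawn here, read from left to right, is a 1,3-dipolar cycloaddition of an azomethine ylide to an alkyne.

Partner A is `C=C/[CH:8]=[N+:7](/[CH2-:4])C`, which bears C4, N7 and C8, and partner B is `[CH:6]#[C:1]Cc1ncco1`, which bears C1 and C6.

What is on the page? In partner A, C8 carries the vinyl group and is double-bonded to N7. N7 bears a methyl group and the positive formal charge, and C4 is a methylene carbon with the negative formal charge. In partner B, C1 and C6 are the two carbons of the triple bond. C6 is the terminal carbon, and C1 carries a methylene link to a five-membered ring holding oxygen and nitrogen. C4-C1 and C8-C6 are the two new bonds, and a five-membered ring closes. C8-N7 drops to a single bond, and C6-C1 stands as a double bond in the product.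

What would you make of that? The forecaster reasoned that partner A was electron-rich and that the vinyl group on C8 raised its occupied frontier orbital further. It reasoned that partner B was a poor acceptor because the methylene link neither withdrew strongly nor conjugated with the triple bond. It expected some cost for bending the linear alkyne and a further penalty for bringing two molecules together. The forecaster inferred its figure for the barrier from those costs.

And the two new bonds? The forecaster argued that C4 would attack C1 as the unsubstituted and most nucleophilic end of partner A. It expected the vinyl group to encumber C8. It therefore expected C4-C1 to be the shorter of the two new bonds at the transition state. The forecaster pictured both distances as still above a formed single bond and the alkyne as partly bent. It concluded that the transition state would be neither early nor late but central.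

Now to the calculation. How high is the climb? Unless the sentence names something else, read every energy as free energy (low modes after Grimme, 1 atm) at ωB97M-V/def2-TZVP on geometries from B3LYP-D3(BJ)/def2-SVP in the gas phase and every barrier as measured from the separated molecules. Keeping the structures of the saddle point and of the minima on both sides as B3LYP-D3(BJ)/def2-SVP gave them, the barrier in free energy (low modes after Grimme, 1 atm) above the separated molecules in the gas phase is 10.9 kcal/mol at B3LYP-D3(BJ)/def2-SVP, 9.6 kcal/mol at B3LYP-D3(BJ)/6-31G(d), 12.0 kcal/mol at ωB97X-D/def2-SVP, 15.2 kcal/mol at ωB97X-D/def2-TZVP and 13.1 kcal/mol at ωB97M-V/def2-TZVP. The blind forecast of 20.0 kcal/mol for the barrier in free energy (low modes after Grimme, 1 atm) above the separated molecules at ωB97M-V/def2-TZVP//B3LYP-D3(BJ)/def2-SVP in the gas phase lies 6.9 kcal/mol over the calculated value.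

And the other end of the path? The step carries a -65.7 kcal/mol reaction energy between the separate, relaxed molecules of the two sides, in free energy (low modes after Grimme, 1 atm) at ωB97M-V/def2-TZVP//B3LYP-D3(BJ)/def2-SVP in the gas phase.

What goes into the barrier? Take the two partners at the saddle point. There the electronic distortion energy of partner A at B3LYP-D3(BJ)/def2-SVP in the gas phase, 6.0 kcal/mol, is smaller than that of partner B, 7.2 kcal/mol. Against those costs stands an electronic interaction energy of -17.4 kcal/mol between the two distorted partners at the transition state at B3LYP-D3(BJ)/def2-SVP in the gas phase. Which way do the frontier orbitals pair up? The gap from the HOMO of partner B to the LUMO of partner A at B3LYP-D3(BJ)/def2-SVP, 6.0 eV, is larger than the gap from the HOMO of partner A to the LUMO of partner B at B3LYP-D3(BJ)/def2-SVP, 3.8 eV.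

Now the geometry, one new bond at a time. Start with the bond to the terminal carbon. The optimised structure has C8-C6 at 2.45 Å at the transition state. The forecast of 2.30 Å for C8-C6 is 0.15 Å shorter than the calculated value and counts as a hit.

What about the other new bond? There the saddle point shows C4-C1 at 2.39 Å. The forecast of 2.22 Å for C4-C1 is 0.17 Å shorter than the calculated value.

Look ahead to the finished ring for scale. The product has C8-C6 at 1.51 Å at the product end of the path and C4-C1 at 1.51 Å.

Next comes the bonding itself. The charges are IAO charges and the bond orders are of Wiberg's kind, in the IAO basis, at B3LYP-D3(BJ)/def2-SVP. The saddle point has C8-C6 with a bond order of 0.21 at the transition state and C4-C1 with a bond order of 0.24. The bonds already present in the partners show C8-N7 with a bond order of 1.28, C6-C1 with a bond order of 2.61 and N7-C4 with a bond order of 1.33.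

Has charge moved between the partners? Partner A has given up 0.13 e of charge at the transition state, and partner B has taken up 0.13 e of charge at the transition state.

What does the path look like as a whole? The path has a single stage.

How far have the new bonds come at the saddle point? C8-C6 stands at 20% of its change in bond order at the transition state, and C4-C1 stands at 23% of its change in bond order. On average the two forming bonds stand at 21% of their change in bond order. The blind forecast that the transition state would be central does not hold: this is an early transition state.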